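`N#C[C:9]1=[C:4](C#N)[C@:2]2(c3cccc(Cl)c3)[CH:7]=[CH:10][C@H:8]1[CH2:3][CH2:11]2`

The bonds to be broken are C2-C11 and C8-C3, in the reaction `N#C[C:9]1=[C:4](C#N)[C@:2]2(c3cccc(Cl)c3)[CH:7]=[CH:10][C@H:8]1[CH2:3][CH2:11]2>>N#C[c:9]1[c:4](C#N)[c:2](-c2cccc(Cl)c2)[cH:7][cH:10][cH:8]1.[CH2:3]=[CH2:11]`. The step drawn here, read from left to right, is a retro-Diels-Alder loss of an alkene from a bicyclooctadiene to an arene. The reactant, `N#C[C:9]1=[C:4](C#N)[C@:2]2(c3cccc(Cl)c3)[CH:7]=[CH:10][C@H:8]1[CH2:3][CH2:11]2`, is built on two bridgehead carbons, C2 and C8, joined by three bridges of two carbons each. One bridge is a pair of methylene groups, with C11 attached to C2 and C3 attached to C8. The second is the double bond C4-C9, with C4 attached to C2 and C9 attached to C8, and each of these two atoms carries a cyano group. The third is the double bond C10-C7, with C7 attached to C2 and C10 attached to C8, and each of these two atoms carries one hydrogen. Any two of the bridges, with the bridgeheads, close a six-membered ring. Beyond its three bridges, C2 bears a phenyl ring with chlorine meta to the bond to C2, whereas C8 bears a hydrogen. Breaking C2-C11 and C8-C3 frees the methylene bridge: C3-C11 rises to a double bond, and the two carbons depart as ethene, `C=C`. No bond forms between atoms unlinked in the reactant. The other changes are changes of bond order. C2-C4, C2-C7, C9-C8 and C8-C10, drawn single in the reactant, gain double-bond character, and C4-C9 and C10-C7, drawn double there, become ring bonds of the arene. The new ring of `N#C[c:9]1[cH:8][cH:10][cH:7][c:2](-c2cccc(Cl)c2)[c:4]1C#N` is this arene, made of C2, C4, C9, C8, C10 and C7. On geometries from B3LYP-D3(BJ)/def2-SVP throughout: electronic energies in the gas phase, with barriers from the reactant at its lowest located minimum. This step's barrier is 28.4 kcal/mol at B3LYP-D3(BJ)/def2-SVP and 35.2 kcal/mol at ωB97M-V/def2-TZVP: it moves by +6.8 kcal/mol. Over 78 steps of the class, computed alike, that change has a median of +6.8 kcal/mol; its middle eight tenths run from +6.0 kcal/mol to +8.0 kcal/mol: this step lies inside that span. What to allow for on a next step of this class computed alike: 1.2 kcal/mol around the barrier at B3LYP-D3(BJ)/def2-SVP with the class's median added, as in eight of ten or more of these steps. Held against this step: the sum, 35.2 kcal/mol, lies 0.0 kcal/mol from the barrier at ωB97M-V/def2-TZVP, 35.2 kcal/mol: inside the allowance.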